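Student: People quote "the barrier" of this step as several different numbers, so which one is right?

Tutor: The bonds to make and break stand in the step itself: `O=[N+]([O-])/[CH:4]=[CH:2]/[CH:3]=[CH:7]\[CH:8]=[C:9]=O>>O=[N+]([O-])[C@H:4]1[C:9](=O)[CH:8]=[CH:7][CH:3]=[CH:2]1`. C9-C4 forms. C8-C7 rises to a double bond, C3-C2 rises to a double bond, C9-C8 drops to a single bond, C7-C3 drops to a single bond, and C2-C4 drops to a single bond. No bond breaks outright, and the nitro group stays on C4. The product carries a six-membered ring, with C9 as its ketone carbon. The step drawn here, read from left to right, is a six-electron ring closure of a dienylketene to a cyclohexa-2,4-dienone.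

How high is the saddle point above the open chain? And how does that height move as each term joins the bare electronic energy? Each number below is correct for what it counts, all of them for one and the same saddle point.

What follows is electronic energy at ωB97M-V/def2-TZVP on geometries from B3LYP-D3(BJ)/def2-SVP in the gas phase wherever nothing else is named, with each barrier counted from the minimum at the reactant end of the path. The bare electronic energy is the place to begin, and the step has a barrier of 9.5 kcal/mol in electronic energy above the minimum at the reactant end of the path at ωB97M-V/def2-TZVP//B3LYP-D3(BJ)/def2-SVP in the gas phase. Zero-point energy comes next, and the calculation arrives at a barrier of 9.3 kcal/mol in electronic energy with zero-point energy above the minimum at the reactant end of the path at ωB97M-V/def2-TZVP//B3LYP-D3(BJ)/def2-SVP in the gas phase. Going from electronic energy to electronic energy with zero-point energy at B3LYP-D3(BJ)/def2-SVP in the gas phase moves the barrier, counted from the minimum at the reactant end of the path, by 0.2 kcal/mol, which counts as about the same. Enthalpy brings us to a barrier of 8.6 kcal/mol in enthalpy above the minimum at the reactant end of the path at ωB97M-V/def2-TZVP//B3LYP-D3(BJ)/def2-SVP in the gas phase.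

The free energy of activation is the free-energy difference between the transition state and the starting minimum, the quantity that enters a rate expression. With harmonic vibrations, this step shows a barrier of 10.9 kcal/mol in free energy (harmonic, 1 atm) above the minimum at the reactant end of the path at ωB97M-V/def2-TZVP//B3LYP-D3(BJ)/def2-SVP in the gas phase. Going from electronic energy to free energy (harmonic, 1 atm) at B3LYP-D3(BJ)/def2-SVP in the gas phase raises the barrier, counted from the minimum at the reactant end of the path, by 1.4 kcal/mol. Treating the low modes after Grimme leads to a barrier of 10.3 kcal/mol in free energy (low modes after Grimme, 1 atm) above the minimum at the reactant end of the path at ωB97M-V/def2-TZVP//B3LYP-D3(BJ)/def2-SVP in the gas phase.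

The standard state is the remaining choice. Keeping the harmonic treatment, the calculation reaches a barrier of 10.9 kcal/mol in free energy (harmonic, 1 M) above the minimum at the reactant end of the path at ωB97M-V/def2-TZVP//B3LYP-D3(BJ)/def2-SVP in the gas phase. With the low modes after Grimme, the saddle point carries a barrier of 10.3 kcal/mol in free energy (low modes after Grimme, 1 M) above the minimum at the reactant end of the path at ωB97M-V/def2-TZVP//B3LYP-D3(BJ)/def2-SVP in the gas phase.

Where does the step lead once the saddle point is passed? The step has a reaction energy in electronic energy between the minima at the two ends of the path at B3LYP-D3(BJ)/def2-SVP in the gas phase that comes to -20.2 kcal/mol. The closure shows a reaction energy in electronic energy between the minima at the two ends of the path at ωB97M-V/def2-TZVP//B3LYP-D3(BJ)/def2-SVP in the gas phase that comes to -22.7 kcal/mol.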